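How far does the barrier of this step differ from one level of theory to the next?

Start with the drawing, `CCC(=O)[N-:5][N+:9](C)=[CH2:3].CO[CH:6]=[CH2:8]>>CCC(=O)[N:5]1[N:9](C)[CH2:3][C@@H:6](OC)[CH2:8]1`. N5 carries the propanoyl group and a formal negative charge, and its neighbour N9 carries a methyl group and a formal positive charge. N9 is double-bonded to C3, a methylene end. In the other molecule, C6 carries the methoxy group, and C8 is the methylene end of the double bond. As drawn, from left to right, this step is a 1,3-dipolar cycloaddition of an azomethine imine to an alkene. Two bonds form, C3-C6 and N5-C8. C3-N9 drops to a single bond, and C6-C8 drops to a single bond. The product is a five-membered ring holding both nitrogens. The methoxy group stays on C6.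

The saddle point of this step has the exo shape. It and the minima on both sides were optimised at B3LYP-D3(BJ)/def2-SVP, and every other level here is a single point on those geometries. Two questions stand open. What does each of those levels do to the barrier, counted against the geometry's own level? And what barrier does each one give? The setting, unless another is named: electronic energy, B3LYP-D3(BJ)/def2-SVP, the gas phase, with a barrier measured from the separated molecules.

Begin with the two levels that share one basis set. For the first of them, in electronic energy in the gas phase, the change from B3LYP-D3(BJ)/def2-SVP to B3LYP/6-31G(d)//B3LYP-D3(BJ)/def2-SVP raises the barrier, counted from the separated molecules, by 8.5 kcal/mol. For the second, in electronic energy in the gas phase, the change from B3LYP-D3(BJ)/def2-SVP to B3LYP-D3(BJ)/6-31G(d)//B3LYP-D3(BJ)/def2-SVP moves the barrier, counted from the separated molecules, by 0.6 kcal/mol: the two values count as about the same. Two levels remain, and they too share a basis set. With the first of these, in electronic energy in the gas phase, the change from B3LYP-D3(BJ)/def2-SVP to B3LYP-D3(BJ)/def2-TZVP//B3LYP-D3(BJ)/def2-SVP raises the barrier, counted from the separated molecules, by 3.8 kcal/mol. With the second, in electronic energy in the gas phase, the change from B3LYP-D3(BJ)/def2-SVP to ωB97M-V/def2-TZVP//B3LYP-D3(BJ)/def2-SVP raises the barrier, counted from the separated molecules, by 5.5 kcal/mol.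

Now for the barriers themselves, starting from the geometry's own level and keeping the same order. The barrier in electronic energy above the separated molecules in the gas phase, always with the saddle point and the minima on both sides as optimised at B3LYP-D3(BJ)/def2-SVP, comes to 13.2 kcal/mol at B3LYP-D3(BJ)/def2-SVP, 21.7 kcal/mol at B3LYP/6-31G(d), 12.6 kcal/mol at B3LYP-D3(BJ)/6-31G(d), 17.0 kcal/mol at B3LYP-D3(BJ)/def2-TZVP and 18.7 kcal/mol at ωB97M-V/def2-TZVP.

Now the reaction energies, in that order again. The calculation starts from a reaction energy of -43.8 kcal/mol in electronic energy between the separate, relaxed molecules of the two sides at B3LYP-D3(BJ)/def2-SVP in the gas phase. Next comes a reaction energy of -36.8 kcal/mol in electronic energy between the separate, relaxed molecules of the two sides at B3LYP/6-31G(d)//B3LYP-D3(BJ)/def2-SVP in the gas phase. Then stands a reaction energy of -44.2 kcal/mol in electronic energy between the separate, relaxed molecules of the two sides at B3LYP-D3(BJ)/6-31G(d)//B3LYP-D3(BJ)/def2-SVP in the gas phase. After that there is a reaction energy of -35.8 kcal/mol in electronic energy between the separate, relaxed molecules of the two sides at B3LYP-D3(BJ)/def2-TZVP//B3LYP-D3(BJ)/def2-SVP in the gas phase, and the series ends with a reaction energy of -46.0 kcal/mol in electronic energy between the separate, relaxed molecules of the two sides at ωB97M-V/def2-TZVP//B3LYP-D3(BJ)/def2-SVP in the gas phase.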